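In `F[C:5]([CH:1]=[CH2:6])=[CH2:3]` the fluorine atom sits on C5, which is bonded to the methylene carbon C3 and to C1, and C1 carries the second methylene carbon, C6. In `N#C[C:2](C#N)=[CH2:9]` both cyano groups sit on C2, and the other alkene carbon, C9, is a methylene end with no substituent. The step as drawn is `F[C:5]([CH:1]=[CH2:6])=[CH2:3].N#C[C:2](C#N)=[CH2:9]>>N#C[C:2]1(C#N)[CH2:3][C:5](F)=[CH:1][CH2:6][CH2:9]1`. As drawn, from left to right, this step is a Diels-Alder reaction.

Two bonds form, C6-C9 and C3-C2, and the product `N#C[C:2]1(C#N)[CH2:9][CH2:6][CH:1]=[C:5](F)[CH2:3]1` has a six-membered ring. The bond C3-C2 joins the carbon with both cyano groups to the methylene carbon beside C5, so C3 lies between C2 and C5 in that ring. In the drawn product C1-C5 rises to a double bond, while C6-C1, C5-C3 and C9-C2 each drop to a single bond. The fluorine atom stays on C5, and C2 keeps both cyano groups.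

The saddle point and the minima on both sides were optimised at B3LYP-D3(BJ)/def2-SVP, and every other level in this account is a single point on those geometries. How high is the barrier to this ring closure, and how far does that number differ from level to level? What reaction energy belongs to each level? Unless the sentence names something else, read every energy as electronic energy at B3LYP-D3(BJ)/def2-SVP in the gas phase and every barrier as measured from the separated molecules.

For the structures as optimised, the calculation finds a barrier of 10.0 kcal/mol above the separated molecules, in electronic energy at B3LYP-D3(BJ)/def2-SVP in the gas phase. One single point yields a barrier of 8.9 kcal/mol above the separated molecules, in electronic energy at B3LYP-D3(BJ)/6-31G(d)//B3LYP-D3(BJ)/def2-SVP in the gas phase. A second single point yields a barrier of 14.2 kcal/mol above the separated molecules, in electronic energy at M06-2X/6-311+G(d,p)//B3LYP-D3(BJ)/def2-SVP in the gas phase.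

Now the reaction energies, taken in the same order. For the closure of the ring, the optimised structures have a reaction energy of -43.4 kcal/mol between the separate, relaxed molecules of the two sides, in electronic energy at B3LYP-D3(BJ)/def2-SVP in the gas phase. The first single point returns a reaction energy of -43.6 kcal/mol between the separate, relaxed molecules of the two sides, in electronic energy at B3LYP-D3(BJ)/6-31G(d)//B3LYP-D3(BJ)/def2-SVP in the gas phase. The second single point returns a reaction energy of -46.5 kcal/mol between the separate, relaxed molecules of the two sides, in electronic energy at M06-2X/6-311+G(d,p)//B3LYP-D3(BJ)/def2-SVP in the gas phase.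

How far apart do the barriers lie, level by level? With B3LYP-D3(BJ)/def2-SVP as the reference, B3LYP-D3(BJ)/6-31G(d)//B3LYP-D3(BJ)/def2-SVP gives a barrier, counted from the separated molecules, that is 1.1 kcal/mol lower, in electronic energy in the gas phase. For the second single point, with B3LYP-D3(BJ)/def2-SVP as the reference, M06-2X/6-311+G(d,p)//B3LYP-D3(BJ)/def2-SVP gives a barrier, counted from the separated molecules, that is 4.2 kcal/mol higher, in electronic energy in the gas phase.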